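`N#Cc1cccc([C:1]2=[CH:8][CH2:4][CH:3]=[CH:6][CH2:7]2)c1`

The six-membered ring of the reactant holds two saturated carbons, C4 and C7, opposite each other. Each carries one of the hydrogens that will leave: H4 on C4 and H7 on C7. The ring double bonds C1-C8 and C3-C6 lie between them. An aryl ring with a cyano group in the meta position sits on C1, so that C7 stands next to the substituted carbon, while C8 separates that carbon from C4. The step as drawn is `N#Cc1cccc([C:1]2=[CH:8][CH2:4][CH:3]=[CH:6][CH2:7]2)c1>>N#Cc1cccc(-[c:1]2[cH:8][cH:4][cH:3][cH:6][cH:7]2)c1.[H][H]`. As drawn, from left to right, this step is a loss of dihydrogen from a cyclohexa-1,4-diene to an arene. The bonds H4-C4 and C7-H7 break and H4-H7 forms.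

From the structures one would expect both hydrogens to be transferred through a single synchronous transition state. The forecaster reasoned that the remote cyano group should have a small influence on the barrier. The forecaster judged that the barrier would be characteristic of such a synchronous transfer. The forecaster thought that formation of the arene should supply the driving force, partly offset by trading two carbon-hydrogen bonds for one hydrogen-hydrogen bond. It concluded that the step would run clearly downhill.

For the figures that follow, the level is ωB97M-V/def2-TZVP//B3LYP-D3(BJ)/def2-SVP in the gas phase and the energies are given in electronic energy, unless something else is named; a barrier is counted from the reactant at its lowest located minimum. The calculation finds a 49.5 kcal/mol barrier in electronic energy above the reactant at its lowest located minimum at ωB97M-V/def2-TZVP//B3LYP-D3(BJ)/def2-SVP in the gas phase. As to the height of the saddle point, the blind forecast of 44.0 kcal/mol for the barrier in electronic energy above the reactant at its lowest located minimum at ωB97M-V/def2-TZVP//B3LYP-D3(BJ)/def2-SVP in the gas phase was 5.5 kcal/mol too low.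

This is one entry on a ladder of quantities for the same saddle point. The first correction brings a 44.9 kcal/mol barrier in electronic energy with zero-point energy above the reactant at its lowest located minimum at ωB97M-V/def2-TZVP//B3LYP-D3(BJ)/def2-SVP in the gas phase. The enthalpy of activation is the enthalpy of the saddle point minus that of the reactant, with zero-point energy and thermal energy included. For this step the next rung is a 44.3 kcal/mol barrier in enthalpy above the reactant at its lowest located minimum at ωB97M-V/def2-TZVP//B3LYP-D3(BJ)/def2-SVP in the gas phase. Above that rung stands a 45.5 kcal/mol barrier in free energy (harmonic, 1 atm) above the reactant at its lowest located minimum at ωB97M-V/def2-TZVP//B3LYP-D3(BJ)/def2-SVP in the gas phase. The treatment of the low vibrational modes is the next variable. It leads to a 45.4 kcal/mol barrier in free energy (low modes after Grimme, 1 atm) above the reactant at its lowest located minimum at ωB97M-V/def2-TZVP//B3LYP-D3(BJ)/def2-SVP in the gas phase. The standard state comes at the end of the ladder. Its two entries are a 45.5 kcal/mol barrier in free energy (harmonic, 1 M) above the reactant at its lowest located minimum at ωB97M-V/def2-TZVP//B3LYP-D3(BJ)/def2-SVP in the gas phase and a 45.4 kcal/mol barrier in free energy (low modes after Grimme, 1 M) above the reactant at its lowest located minimum at ωB97M-V/def2-TZVP//B3LYP-D3(BJ)/def2-SVP in the gas phase.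

A separate question is where the count starts. The alternative entry is a 49.5 kcal/mol barrier in electronic energy above the minimum at the reactant end of the path at ωB97M-V/def2-TZVP//B3LYP-D3(BJ)/def2-SVP in the gas phase.

There remains the place to which the step leads. The energies of the path yield a reaction energy in electronic energy between the minima at the two ends of the path at ωB97M-V/def2-TZVP//B3LYP-D3(BJ)/def2-SVP in the gas phase that comes to -0.5 kcal/mol. A second entry is a reaction energy in electronic energy between the minima at the two ends of the path at B3LYP-D3(BJ)/def2-SVP in the gas phase that comes to -2.6 kcal/mol. The third is a reaction energy in electronic energy between the separate, relaxed molecules of the two sides at ωB97M-V/def2-TZVP//B3LYP-D3(BJ)/def2-SVP in the gas phase that comes to 0.7 kcal/mol. The blind forecast of -9.0 kcal/mol for the reaction energy in electronic energy between the separate, relaxed molecules of the two sides at ωB97M-V/def2-TZVP//B3LYP-D3(BJ)/def2-SVP in the gas phase was 9.7 kcal/mol too low.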